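On seeing `CCC(=O)c1ccc[c:5]([N+:4]#[C-:3])c1>>CCC(=O)c1ccc[c:5]([C:3]#[N:4])c1`, the forecaster pictured C5 migrating from N4 to C3 and bridging both atoms on the way. The step drawn here, read from left to right, is a rearrangement of an isocyanide to a nitrile.

Before anyone trusts that picture, the drawing deserves a careful reading. The left-hand structure holds a six-membered ring of carbon atoms with a propanoyl group on it. C5 is one of those ring carbons, meta to the propanoyl group, and on the left it is bonded to N4. N4 bears the formal positive charge, and the terminal C3 bears the formal negative one. On the right, C5 is bonded to C3 and N4 is the terminal atom. C5-C3 forms and C5-N4 breaks. Three things have to be known: how high the climb is, how long these two bonds are at the saddle point, and where that saddle point lies along the path.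

The forecaster judged that the carbon-nitrogen unit would have to rotate while C5-N4 lengthened. It expected the triangular arrangement to cost energy as well. The forecaster assumed that the ketone would act mostly inductively from its meta position. It expected that group to nudge the barrier slightly upward from the baseline of an unsubstituted aryl isocyanide. The forecaster reasoned that nitriles would lie far below isocyanides in energy, and it concluded that the saddle point should come early. It expected C5-N4 to be partly broken at that point and C5-C3 to be still long.

Any energy needs a convention: barriers are counted from the minimum at the reactant end of the path; unless something else is named they are given in free energy (low modes after Grimme, 1 M), in the gas phase, at PBE0-D3(BJ)/def2-TZVP//B3LYP-D3(BJ)/def2-SVP. What separates the two ends of the path? The step has a reaction energy of -20.7 kcal/mol in free energy (low modes after Grimme, 1 M) between the minima at the two ends of the path at PBE0-D3(BJ)/def2-TZVP//B3LYP-D3(BJ)/def2-SVP in the gas phase. And how high is the climb between them? The calculation assigns the step a barrier in free energy (low modes after Grimme, 1 M) above the minimum at the reactant end of the path at PBE0-D3(BJ)/def2-TZVP//B3LYP-D3(BJ)/def2-SVP in the gas phase that comes to 36.4 kcal/mol. The blind forecast of 38.0 kcal/mol for the barrier in free energy (low modes after Grimme, 1 M) above the minimum at the reactant end of the path at PBE0-D3(BJ)/def2-TZVP//B3LYP-D3(BJ)/def2-SVP in the gas phase came out 1.6 kcal/mol too high, which counts as a hit.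

Energies leave the geometry open, so the sceptic turns to the saddle point itself, beginning with the bond that forms. At the end of the path the optimised structure has C5-C3 measuring 1.44 Å at the product end of the path, and the saddle point has C5-C3 measuring 1.64 Å at the transition state. On that distance, the forecast of 1.95 Å for C5-C3 came out 0.31 Å too long.

Next comes the bond that breaks. The path opens with C5-N4 measuring 1.38 Å at the reactant end of the path, and the saddle point has C5-N4 measuring 1.79 Å at the transition state. The forecast of 1.85 Å for C5-N4 came out 0.06 Å too long, which counts as a hit.

Lengths tell where the atoms sit, and two further measures need a definition: the charges are IAO charges and the bond orders are of Wiberg's kind, in the IAO basis, at B3LYP-D3(BJ)/def2-SVP. Does charge move among the three atoms at the centre of the change? For the nitrogen, the computed structures give N4 with a charge of -0.10 e at the reactant end of the path and N4 with a charge of -0.17 e at the transition state. Its neighbour at the terminus has C3 with a charge of -0.07 e at the reactant end of the path and C3 with a charge of -0.06 e at the transition state. The ring carbon has C5 with a charge of 0.09 e at the reactant end of the path and C5 with a charge of 0.10 e at the transition state.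

What remains is the question of position, and that takes bond orders. The saddle point carries a bond order of 0.69 for C5-C3 and a bond order of 0.44 for C5-N4. Set against the full change between the two ends, C5-C3 stands at 62% of its change in bond order, and C5-N4 stands at 59% of its change in bond order. How many stages does the path have? Along the path the bonds change in one stage, with a synchronicity of 0.98 at the transition state. The two forming and breaking bonds have made 61% of their change in bond order on average at the transition state. The blind forecast that the transition state would be early does not hold: the saddle point is late.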